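You begin with the groups on the reacting atoms, and you can read them straight off the reaction as drawn: `CC(C)(C)[CH2:7][CH2:1][O:2][CH:6]=[O:3]>>CC(C)(C)[CH:7]=[CH2:1].[O:2]=[CH:6][OH:3]`. As drawn, from left to right, this step is an ester pyrolysis (syn elimination of an acid from a carboxylic or carbonic ester).

What do you have on the left? One molecule, a formate ester. Look along its carbon chain. A tert-butyl group sits on C7, a methylene carbon with two hydrogens, and one of those hydrogens is H7. C7 is joined to C1, a second methylene carbon, and C1 carries the ester oxygen O2. O2 is joined to C6, the formyl carbon. C6 holds one hydrogen of its own and the carbonyl oxygen O3. So the hydrogen that moves stands on the carbon next to the one carrying the ester oxygen, and the tert-butyl group stands on that same hydrogen-bearing carbon.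

Which bonds are made and lost? The H7-O3 bond forms, and it is the one new bond in the step. The H7-C7 bond breaks, and the C1-O2 bond breaks as well. How many atoms take part at the saddle point? There the reacting atoms form a ring of six atoms: H7, O3, C6, O2, C1 and C7.

What comes off on the right? Two molecules. One is an alkene: C7-C1 rises to a double bond, C7 now bears the tert-butyl group and one hydrogen, and C1 is a methylene end. The other is formic acid: O2-C6 rises to a double bond, C6-O3 drops to a single bond, and O3 now bears the former H7.

Counted from the reactant at its lowest located minimum: electronic energies, gas phase, geometries from B3LYP-D3(BJ)/def2-SVP throughout. This step's barrier is 54.2 kcal/mol at M06-2X/def2-TZVP and 51.8 kcal/mol at ωB97M-V/def2-TZVP: it moves by -2.4 kcal/mol. Over 95 steps of the class, computed alike, that change has a median of -2.4 kcal/mol; its middle eight tenths run from -2.8 kcal/mol to -1.7 kcal/mol: this step lies inside that span. For a next step of this class computed alike: add the class's median to the barrier at M06-2X/def2-TZVP and allow for 0.7 kcal/mol: in eight of ten or more of these steps the sum lay that near the barrier at ωB97M-V/def2-TZVP. On this step itself 54.2 kcal/mol with the median added gives 51.8 kcal/mol, 0.0 kcal/mol from the 51.8 kcal/mol at ωB97M-V/def2-TZVP: within that allowance; taken as it is, the barrier at M06-2X/def2-TZVP misses that at ωB97M-V/def2-TZVP by 2.4 kcal/mol; this step is one of the 95 steps counted.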